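In `C[C:6]#[N+:7][CH2-:3].N#CC[CH:4]=[CH2:2]>>C[C:6]1=[N:7][CH2:3][CH2:2][C@@H:4]1CC#N`, C6 carries a methyl group and is bonded to N7, and N7 is bonded to the methylene end C3, which bears the formal negative charge. The partner `[CH2:2]=[CH:4]CC#N` has a cyanomethyl group on C4, while C2 is an unsubstituted terminal carbon. Two bonds form, C6-C4 and C3-C2, and C4-C2 drops to a single bond while C6-N7 drops from a triple to a double bond. The product `CC1=NCC[C@@H]1CC#N` is a five-membered cyclic imine. The second member, `[CH:6]#[N+:7][CH2-:3].N#CC[CH:4]=[CH2:2]>>N#CC[C@H:4]1[CH:6]=[N:7][CH2:3][CH2:2]1`, differs in one group: a hydrogen stands on C6 in place of the methyl group. The change sits directly on an atom that gains a bond, and the methyl group ends up on the ring atom next to the one that carries the cyanomethyl group.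

From the structures the forecaster expected C6 to be the electrophilic end of the dipole, probably mistakenly, since in a simple nitrile ylide that carbon is usually the nucleophilic end. The forecaster reasoned that a methyl group would push electron density into the dipole and weaken that supposed electrophilic character. It thought the methyl group would also come into contact with the cyanomethyl group on the adjacent ring atom. The forecaster argued that an alkyl group would stabilise the linear form and make bending toward the bonding geometry harder. The forecaster concluded that the hydrogen member would have the lower barrier, and it judged that the gap would be clear.

Energies are given in electronic energy at ωB97M-V/def2-TZVP//B3LYP-D3(BJ)/def2-SVP in the gas phase and a barrier is counted from the separated molecules, unless something else is named. The blind forecast that the hydrogen member would have the lower barrier does not hold: the barrier in electronic energy above the separated molecules at ωB97M-V/def2-TZVP//B3LYP-D3(BJ)/def2-SVP in the gas phase for the hydrogen member, 5.0 kcal/mol, is higher than that for the methyl member, 3.2 kcal/mol. On the size of the gap, the blind forecast of 2.0 kcal/mol for the gap by which the hydrogen member would lie below the other, both barriers taken in electronic energy above the separated molecules at ωB97M-V/def2-TZVP//B3LYP-D3(BJ)/def2-SVP in the gas phase, came out 3.8 kcal/mol too large. In the calculation, the barrier in electronic energy above the separated molecules at ωB97M-V/def2-TZVP//B3LYP-D3(BJ)/def2-SVP in the gas phase of the methyl member lies 1.8 kcal/mol below that of the hydrogen member.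

The two transition states can now be read one bond at a time. The bond orders are of Wiberg's kind, in the IAO basis and the charges are IAO charges, at B3LYP-D3(BJ)/def2-SVP. The group stands on C6. The next bond to ask about is C6-C4. For this bond, C6-C4 at the transition state of the hydrogen member, 2.42 Å, is shorter than that bond at the transition state of the methyl member, 2.46 Å. At the methylene end of the dipole, C3-C2 at the transition state of the methyl member, 2.44 Å, is longer than that bond at the transition state of the hydrogen member, 2.40 Å. Each member's two forming bonds can also be set against each other. At the transition state of the hydrogen member, C3-C2 and C6-C4 are about equally far along, and C3-C2 and C6-C4 are about equally far along at the transition state of the methyl member. The next question is where on the path these structures stand. Here the transition state is early in both members.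

The two carbon ends of the dipole carry charges worth comparing. On the atom that bears the change, the charge on C6 at the transition state of the hydrogen member, -0.13 e, is more negative than that at the transition state of the methyl member, 0.06 e. At the methylene end, the charge on C3 at the transition state of the methyl member, -0.25 e, is more negative than that at the transition state of the hydrogen member, -0.21 e. On the alkene carbons, the two members are about the same in the charge on C4 and the charge on C2, all at the transition state.

The remaining question is where the step ends. The ring closes in both members, and the reaction energy in electronic energy between the separate, relaxed molecules of the two sides at ωB97M-V/def2-TZVP//B3LYP-D3(BJ)/def2-SVP in the gas phase for the hydrogen member, -76.2 kcal/mol, is higher than that for the methyl member, -78.1 kcal/mol. For comparison, the barrier in electronic energy above the separated molecules at B3LYP-D3(BJ)/def2-SVP in the gas phase for the hydrogen member, 2.4 kcal/mol, is higher than that for the methyl member, 0.1 kcal/mol.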